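`CC(=O)O[C:7]1=[CH:9][CH2:3][N:1]=[N:6][C@@H:4]1C`

In every member of this series C3-N1 breaks and C4-N6 breaks, and no bond forms between atoms that were apart. Around those two losses the remaining order is redrawn: C3-C9 rises to a double bond, C7-C4 rises to a double bond, C9-C7 drops to a single bond, and N6-N1 rises to a triple bond. Every reactant is a six-membered ring with two adjacent nitrogen atoms, and the ring opens to a diene while dinitrogen leaves. For the acetoxy member the whole change is written `CC(=O)O[C:7]1=[CH:9][CH2:3][N:1]=[N:6][C@@H:4]1C>>CC(=O)O/[C:7]([CH:9]=[CH2:3])=[CH:4]\C.[N:1]#[N:6]`, with the diene `C=C/C(=C/C)OC(C)=O` and dinitrogen `N#N` on the product side.

What varies is the group on C7, and no bond inside that group stands among those that change. C7 is bonded to C9 and to C4. C4 carries the methyl group and one hydrogen, and it is one end of the C4-N6 bond. C3, a methylene carbon, is two bonds from C7 by way of C9. The varied group therefore stands directly beside one breaking bond and one atom removed from the other. In the product it stays on C7, an inner carbon of the diene, whose chain runs C3, C9, C7, C4.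

The seven members fall into four groups by the atom that is bound to C7. Oxygen is that atom in the acetoxy member `CC(=O)OC1=CCN=N[C@@H]1C` and the methoxycarbonyloxy member `COC(=O)OC1=CCN=N[C@H]1C`. Nitrogen is that atom in the acetyl(methyl)amino member `CC(=O)N(C)C1=CCN=N[C@H]1C`. A carbonyl carbon is that atom in the ethoxycarbonyl member `CCOC(=O)C1=CCN=N[C@H]1C` and the propanoyl member `CCC(=O)C1=CCN=N[C@@H]1C`. A methylene carbon is that atom in the ethyl member `CCC1=CCN=N[C@@H]1C` and the methoxymethyl member `COCC1=CCN=N[C@H]1C`. Five of the seven groups hold a carbonyl group somewhere, and the ethyl and methoxymethyl groups hold none.

Two questions are open. How high is the barrier from member to member? And which other quantity changes along with it: the energy of the whole reaction, or a distance in the breaking bonds at the saddle point?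

The energies need a common footing: what follows is electronic energy at ωB97M-V/def2-TZVP on geometries from B3LYP-D3(BJ)/def2-SVP in the gas phase wherever nothing else is named, with each barrier counted from the reactant at its lowest located minimum. Start with the group on nitrogen and one of the groups on oxygen: the barrier in electronic energy above the reactant at its lowest located minimum at ωB97M-V/def2-TZVP//B3LYP-D3(BJ)/def2-SVP in the gas phase for the acetyl(methyl)amino member, 10.8 kcal/mol, and that for the methoxycarbonyloxy member, 11.4 kcal/mol, are about the same. The other group on oxygen meets one of the groups on a methylene carbon: the barrier in electronic energy above the reactant at its lowest located minimum at ωB97M-V/def2-TZVP//B3LYP-D3(BJ)/def2-SVP in the gas phase for the acetoxy member, 11.7 kcal/mol, and that for the methoxymethyl member, 11.9 kcal/mol, are about the same. The second group on a methylene carbon stands beside a group on a carbonyl carbon: the barrier in electronic energy above the reactant at its lowest located minimum at ωB97M-V/def2-TZVP//B3LYP-D3(BJ)/def2-SVP in the gas phase for the propanoyl member, 14.4 kcal/mol, is higher than that for the ethyl member, 12.5 kcal/mol. The ethoxycarbonyl group brings a barrier for the ethoxycarbonyl member of 12.5 kcal/mol in electronic energy above the reactant at its lowest located minimum at ωB97M-V/def2-TZVP//B3LYP-D3(BJ)/def2-SVP in the gas phase. The seven members span a range of 3.6 kcal/mol between the lowest and the highest value of the barrier in electronic energy above the reactant at its lowest located minimum at ωB97M-V/def2-TZVP//B3LYP-D3(BJ)/def2-SVP in the gas phase in the series.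

Now the reaction as a whole, from ring to diene and dinitrogen. Taking that change, the members stand, in rising order of the reaction energy in electronic energy between the separate, relaxed molecules of the two sides at ωB97M-V/def2-TZVP//B3LYP-D3(BJ)/def2-SVP in the gas phase: the acetyl(methyl)amino member, -39.1 kcal/mol; the methoxycarbonyloxy member, -37.3 kcal/mol, and the acetoxy member, -37.0 kcal/mol, about the same; the ethyl member, -35.4 kcal/mol, and the methoxymethyl member, -34.8 kcal/mol, about the same; the propanoyl member, -32.3 kcal/mol, and the ethoxycarbonyl member, -32.0 kcal/mol, about the same. Does the reaction energy go along with the barrier here? Among the seven members, in every pair that differs in both, the lower barrier in electronic energy above the reactant at its lowest located minimum at ωB97M-V/def2-TZVP//B3LYP-D3(BJ)/def2-SVP in the gas phase goes with the lower reaction energy between the separate, relaxed molecules of the two sides; in one further pair the barrier differs though the reaction energy does not. Next comes the state of the two breaking bonds at the saddle point.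

For that purpose, the bond orders are of Wiberg's kind, in the IAO basis, at B3LYP-D3(BJ)/def2-SVP. The transition state is early in all seven members. Are the two breaking bonds equally advanced in each member? At the transition state of the acetyl(methyl)amino member, C4-N6 and C3-N1 are about equally far along. Turning to the groups bound through a methylene carbon, C4-N6 and C3-N1 are about equally far along at the transition state of the ethyl member, and C4-N6 and C3-N1 are about equally far along at the transition state of the methoxymethyl member. With a group on a carbonyl carbon, C3-N1 has made 41% of its change in bond order at the transition state of the propanoyl member, and C4-N6 has made 34% of its change in bond order. With a group on oxygen, C3-N1 has made 35% of its change in bond order at the transition state of the methoxycarbonyloxy member, and C4-N6 has made 40% of its change in bond order.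

Distances give a second view of the same saddle points. In rising order of the length of C4-N6 at the transition state: the propanoyl member, 1.78 Å, and the ethoxycarbonyl member, 1.79 Å, about the same; the methoxymethyl member, 1.84 Å, and the acetyl(methyl)amino member, 1.85 Å, and the ethyl member, 1.85 Å, and the acetoxy member, 1.87 Å, and the methoxycarbonyloxy member, 1.87 Å, about the same. And the C4-N6 distance at the transition state: does it go along with the barrier? Among the seven members, in every pair that differs in both, the lower barrier in electronic energy above the reactant at its lowest located minimum at ωB97M-V/def2-TZVP//B3LYP-D3(BJ)/def2-SVP in the gas phase goes with the longer C4-N6 distance at the transition state; in four further pairs the barrier differs though that distance does not.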